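`CC(C)[C:1]#[N+:3][O-:6].C/[CH:8]=[CH:7]/[N+](=O)[O-]`

Two new bonds have to be made: C1-C7 forms between the carbon end of `CC(C)[C:1]#[N+:3][O-:6]` and the nitro-bearing carbon of `C/[CH:8]=[CH:7]/[N+](=O)[O-]`, and O6-C8 forms between the oxide oxygen and the methyl-bearing alkene carbon. No bond breaks outright. C1-N3 is drawn triple in the reactant and double in the product, and C7-C8 drops to a single bond. The labelled equation is `CC(C)[C:1]#[N+:3][O-:6].C/[CH:8]=[CH:7]/[N+](=O)[O-]>>CC(C)[C:1]1=[N:3][O:6][C@H:8](C)[C@H:7]1[N+](=O)[O-]`. In the product `CC(C)[C:1]1=[N:3][O:6][C@H:8](C)[C@H:7]1[N+](=O)[O-]`, C1, N3, O6, C8 and C7 lie in one ring, with the isopropyl group on C1, the nitro group on C7 and the methyl group on C8. At the saddle point the reacting atoms form a ring of five atoms. The saddle point and the minima on both sides were optimised at B3LYP-D3(BJ)/def2-SVP in the gas phase; every other level enters as a single point on those structures.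

How high is the barrier, and what does the ring closure give back? As a convention, energies are given in electronic energy at B3LYP-D3(BJ)/def2-SVP in the gas phase, unless something else is named, and a barrier is counted from the separated molecules. For the geometry's own level the calculation finds a barrier of 3.9 kcal/mol in electronic energy above the separated molecules at B3LYP-D3(BJ)/def2-SVP in the gas phase. The accompanying quantity is a reaction energy of -42.7 kcal/mol in electronic energy between the separate, relaxed molecules of the two sides at B3LYP-D3(BJ)/def2-SVP in the gas phase.

What do the remaining levels make of the same step? The level nearest in name comes next, with a barrier of 11.4 kcal/mol in electronic energy above the separated molecules at B3LYP/6-31G(d)//B3LYP-D3(BJ)/def2-SVP in the gas phase. As for the shift, set against B3LYP-D3(BJ)/def2-SVP, B3LYP/6-31G(d)//B3LYP-D3(BJ)/def2-SVP raises the barrier, counted from the separated molecules, by 7.5 kcal/mol, both in electronic energy in the gas phase. Here the two sides are separated by a reaction energy of -37.1 kcal/mol in electronic energy between the separate, relaxed molecules of the two sides at B3LYP/6-31G(d)//B3LYP-D3(BJ)/def2-SVP in the gas phase.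

Next in the sequence stands a level that yields a barrier of 7.8 kcal/mol in electronic energy above the separated molecules at PBE0-D3(BJ)/def2-TZVP//B3LYP-D3(BJ)/def2-SVP in the gas phase. In this case, set against B3LYP-D3(BJ)/def2-SVP, PBE0-D3(BJ)/def2-TZVP//B3LYP-D3(BJ)/def2-SVP raises the barrier, counted from the separated molecules, by 3.9 kcal/mol, both in electronic energy in the gas phase. It comes with a reaction energy of -44.7 kcal/mol in electronic energy between the separate, relaxed molecules of the two sides at PBE0-D3(BJ)/def2-TZVP//B3LYP-D3(BJ)/def2-SVP in the gas phase.

The remaining single point has a barrier of 8.7 kcal/mol in electronic energy above the separated molecules at ωB97M-V/def2-TZVP//B3LYP-D3(BJ)/def2-SVP in the gas phase. Its companion value is a reaction energy of -47.9 kcal/mol in electronic energy between the separate, relaxed molecules of the two sides at ωB97M-V/def2-TZVP//B3LYP-D3(BJ)/def2-SVP in the gas phase. For the barrier, set against B3LYP-D3(BJ)/def2-SVP, ωB97M-V/def2-TZVP//B3LYP-D3(BJ)/def2-SVP raises the barrier, counted from the separated molecules, by 4.9 kcal/mol, both in electronic energy in the gas phase.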